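The question is how high the barrier of `O=[N+]([O-])c1ccc([C:9]#[N+:7][CH2-:5])cc1.c1coc([C:4]#[CH:8])c1>>O=[N+]([O-])c1ccc([C:9]2=[N:7][CH2:5][C:4](c3ccco3)=[CH:8]2)cc1` stands, how long the two forming bonds are at the transition state, and what kind of transition state this is.

The forecaster reasoned that C5 with its formal negative charge would be strongly nucleophilic, while the nitrile carbon C9 would be the electrophilic end, a ranking that is probably mistaken, since in a nitrile ylide of this kind the nitrile carbon is usually the more nucleophilic end. As drawn, from left to right, this step is a 1,3-dipolar cycloaddition of a nitrile ylide to an alkyne. Partner A is `[CH2-:5][N+:7]#[C:9]c1ccc([N+](=O)[O-])cc1`, which bears C5, N7 and C9, and partner B is `[CH:8]#[C:4]c1ccco1`, which bears C4 and C8.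

The structures can be read directly. In partner A, N7 carries the formal positive charge and C5 the formal negative charge. C5 is a methylene carbon bonded only to N7, and C9 carries the aryl ring with the nitro group in the para position. In partner B, C4 is bonded to the furan ring at the carbon next to the ring oxygen, and C8 is the terminal carbon with its hydrogen. Two bonds form, C9-C8 and C5-C4, and they close the five-membered ring of C9, N7, C5, C4 and C8 in the product `O=[N+]([O-])c1ccc([C:9]2=[N:7][CH2:5][C:4](c3ccco3)=[CH:8]2)cc1`. C9-N7 is drawn triple in partner A and double in the product. C8-C4 is drawn triple in partner B and double in the product.

The forecaster argued that the nitro group would pull density away from partner A and lower its empty orbital. It reasoned that the furan ring on C4 would polarize partner B and make C8 its nucleophilic site. From the polarity it had assumed, the forecaster concluded that each end of partner A should find a matching end in partner B. The forecaster expected the nitro group to narrow the orbital gap on the side of partner A, which should hold the barrier down. The barrier should still cost something because partner A would have to bend from its linear arrangement and partner B would have to distort. The forecaster reasoned that C5 should lead and form the shorter partial bond to C4 despite the furan ring on that carbon. It expected C9-C8 to lag, since the aryl-bearing end should close later. The forecaster concluded that the transition state would be central, with both forming bonds still well above their final lengths and partner A already bent.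

Now the calculation. Unless something else is named, an energy here is an electronic energy at ωB97X-D/def2-TZVP on geometries from B3LYP-D3(BJ)/def2-SVP in the gas phase, and a barrier is counted from the complex of the two partners. In the calculation, the path runs in one stage, and the saddle point carries a single imaginary frequency of 296i cm-1.

Partner A has the HOMO of partner A at -6.0 eV at B3LYP-D3(BJ)/def2-SVP and the LUMO of partner A at -2.6 eV at B3LYP-D3(BJ)/def2-SVP. Partner B has the HOMO of partner B at -6.2 eV at B3LYP-D3(BJ)/def2-SVP and the LUMO of partner B at -0.9 eV at B3LYP-D3(BJ)/def2-SVP. Between the two partners, the gap from the HOMO of partner B to the LUMO of partner A at B3LYP-D3(BJ)/def2-SVP, 3.5 eV, is smaller than the gap from the HOMO of partner A to the LUMO of partner B at B3LYP-D3(BJ)/def2-SVP, 5.1 eV.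

What does it cost to bring the partners to the saddle point? The 7.9 kcal/mol of electronic energy to distort partner A, the 6.5 kcal/mol of electronic energy to distort partner B and the electronic interaction energy of -11.9 kcal/mol between them add up to the barrier of 2.5 kcal/mol in electronic energy above the separated molecules at B3LYP-D3(BJ)/def2-SVP in the gas phase. The step itself has a barrier in electronic energy above the complex of the two partners at ωB97X-D/def2-TZVP//B3LYP-D3(BJ)/def2-SVP in the gas phase that comes to 11.5 kcal/mol. The blind forecast of 12.0 kcal/mol for the barrier in electronic energy above the complex of the two partners at ωB97X-D/def2-TZVP//B3LYP-D3(BJ)/def2-SVP in the gas phase came out 0.5 kcal/mol too high, which counts as a hit. Over the full path the step shows a reaction energy of -95.8 kcal/mol in electronic energy between the minima at the two ends of the path at ωB97X-D/def2-TZVP//B3LYP-D3(BJ)/def2-SVP in the gas phase.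

Now the two forming bonds. The optimised structure has a C9-C8 distance of 2.37 Å at the transition state. The forecast of 2.45 Å for C9-C8 came out 0.08 Å too long, which counts as a hit. The finished bond shows a C9-C8 distance of 1.47 Å at the product end of the path. On the other side of the ring, the optimised structure has a C5-C4 distance of 2.63 Å at the transition state. The forecast of 2.25 Å for C5-C4 came out 0.38 Å too short. The guess that C5-C4 would be the shorter of the two forming bonds does not hold. The finished bond there shows a C5-C4 distance of 1.51 Å at the product end of the path. In the motion across the saddle point, of the stretching of the two forming bonds in the imaginary mode, C9-C8 makes up 42%.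

How far along the path does the saddle point stand? By bond order is meant the Wiberg bond order in the IAO basis, by charge the IAO charge, at B3LYP-D3(BJ)/def2-SVP. The forming bonds appear with C9-C8 with a bond order of 0.21 at the transition state and C5-C4 with a bond order of 0.16. The bonds drawn in the partners appear with C9-N7 with a bond order of 2.06, C8-C4 with a bond order of 2.55 and C5-N7 with a bond order of 1.50. Between the partners, partner A has given up 0.12 e of charge at the transition state, and partner B has taken up 0.12 e of charge at the transition state. C9-C8 stands at 19% of its change in bond order at the transition state, and C5-C4 stands at 16% of its change in bond order. C9-C8 and C5-C4 are about equally far along at the transition state. On average the two forming bonds stand at 17% of their change in bond order at the transition state. The blind forecast that the transition state would be central does not hold: the saddle point is early.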